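The forecaster's first thought on seeing `O=C1CC[CH:10]=[C:8]1Br.Fc1c(F)c(F)c([C:2](=[O:3])[O:9][OH:6])c(F)c1F>>O=C1CC[C@H:10]2[C@:8]1(Br)[O:6]2.Fc1c(F)c(F)c([C:2]([OH:3])=[O:9])c(F)c1F` was that O6 should pass from the peroxide end onto C8 and C10 as O6-O9 stretches. The step drawn here, read from left to right, is an epoxidation of an alkene by a peracid (the Prilezhaev reaction). Partner A is `O=C1CC[CH:10]=[C:8]1Br`, which bears C8 and C10, and partner B is `[O:3]=[C:2]([O:9][OH:6])c1c(F)c(F)c(F)c(F)c1F`, which bears C2, O3, H6, O6 and O9. The five-membered ring of partner A stays intact in the drawing. On the right, O6 is bonded to both C8 and C10, and C10-C8 drops to a single bond. O6-O9 breaks, O6-H6 breaks and H6-O3 forms. In the acid that leaves, O9-C2 rises to a double bond and C2-O3 drops to a single bond.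

The forecaster reasoned that the double bond should be a poor nucleophile because C8 carries the bromine and sits next to the ring ketone. It argued that this should push the barrier well up. It expected the fluorinated ring to make the peracid a strong electrophile and to win back part of that cost. It also expected the price of bringing two molecules together to add to the barrier. The forecaster judged C8 the poorer partner for O6 because the ketone and the bromine flank it. It expected C8-O6 to trail C10-O6 at the saddle point. It expected O6-O9 to be much stretched but still partly intact. The forecaster concluded that the changing bonds should stand roughly midway, and it pictured a central transition state.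

The path runs in one stage. The tour of that saddle point starts at the carbon bearing the bromine, where the optimised structure has C8-O6 at 2.27 Å at the transition state. The forecast of 2.20 Å for C8-O6 is 0.07 Å shorter than the calculated value and counts as a hit. On the product side the same bond comes to C8-O6 at 1.42 Å at the product end of the path. Across the peroxide link, the path starts with O6-O9 at 1.43 Å at the reactant end of the path and reaches O6-O9 at 1.83 Å at the transition state. The forecast of 1.88 Å for O6-O9 is 0.05 Å longer than the calculated value and counts as a hit. For the two new carbon-oxygen bonds side by side, C8-O6 at the transition state, 2.27 Å, is longer than C10-O6, 1.89 Å. Around the moving hydrogen, O6-H6 at the transition state, 1.01 Å, is shorter than H6-O3, 1.67 Å.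

With the geometry in hand, the next question is what it costs to get there. Here the level is ωB97M-V/def2-TZVP//B3LYP-D3(BJ)/def2-SVP in the gas phase, energies are told in free energy (low modes after Grimme, 1 M) and a barrier is measured from the separated molecules, save where something else is named. The calculation gives a barrier that comes to 36.2 kcal/mol in free energy (low modes after Grimme, 1 M) above the separated molecules at ωB97M-V/def2-TZVP//B3LYP-D3(BJ)/def2-SVP in the gas phase. The blind forecast of 27.0 kcal/mol for the barrier in free energy (low modes after Grimme, 1 M) above the separated molecules at ωB97M-V/def2-TZVP//B3LYP-D3(BJ)/def2-SVP in the gas phase lies 9.2 kcal/mol under the calculated value. For the step as a whole, the computed figure is a reaction energy that comes to -45.1 kcal/mol in free energy (low modes after Grimme, 1 M) between the separate, relaxed molecules of the two sides at ωB97M-V/def2-TZVP//B3LYP-D3(BJ)/def2-SVP in the gas phase.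

What remains is how far each bond has come at the saddle point, and how charge has moved between the molecules. For this, charges are IAO charges and bond orders are Wiberg bond orders in the IAO basis, at B3LYP-D3(BJ)/def2-SVP. On the frontier orbitals of the two partners, the gap from the HOMO of partner A to the LUMO of partner B at B3LYP-D3(BJ)/def2-SVP, 4.7 eV, is smaller than the gap from the HOMO of partner B to the LUMO of partner A at B3LYP-D3(BJ)/def2-SVP, 6.0 eV. Between the molecules, partner A has given up 0.30 e of charge at the transition state, and partner B has taken up 0.30 e of charge at the transition state. In the peroxide link and the nearer carbon-oxygen bond, O6-O9 has covered 49% of the way to its product bond order at the transition state, and C10-O6 has covered 45% of the way to its product bond order. At the carbon bearing the bromine, C8-O6 has covered 22% of the way to its product bond order. For the hydrogen on its new oxygen, H6-O3 has covered 8% of the way to its product bond order. The several forming and breaking bonds have made 26% of their change in bond order on average. The blind forecast that the transition state would be central does not hold: this is an early transition state.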